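What sits at the reacting atoms of this step, and which bonds does it make?

Begin with the groups on and next to those atoms, as drawn: `[CH:4]#[N+:3][O-:7].CC(=O)OC[CH:8]=[C:1](C)C>>CC(=O)OC[C@@H:8]1[CH:4]=[N:3][O:7][C:1]1(C)C`. The step drawn here, read from left to right, is a 1,3-dipolar cycloaddition of a nitrile oxide to an alkene.

The nitrile oxide `[CH:4]#[N+:3][O-:7]` is a chain of three heavy atoms: C4, which carries one hydrogen beside its triple bond to N3; N3, with a formal positive charge; and O7, with a formal negative charge. The alkene `CC(=O)OC[CH:8]=[C:1](C)C` is an acetate ester. Its double bond runs between C8 and C1. C1 carries two methyl groups. C8 carries one hydrogen and a methylene group, and that methylene group is bonded to the ester oxygen.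

The product `CC(=O)OC[C@@H:8]1[CH:4]=[N:3][O:7][C:1]1(C)C` is a single molecule with a five-membered ring made of C1, C8, C4, N3 and O7. The new bonds are C4-C8, joining the carbon of the nitrile oxide to the alkene carbon with the methylene group, and O7-C1, joining its oxygen to the alkene carbon with the two methyl groups. C8-C1 drops to a single bond, and C4-N3 drops to a double bond. The product carries no formal charges. C8 is drawn in the product as a stereocentre of one configuration.

A reaction energy is the difference between the separate, relaxed molecules of the two sides; all energies are electronic energies in the gas phase; the geometries come from B3LYP-D3(BJ)/def2-SVP and stay the same at both levels. This step's reaction energy is -44.3 kcal/mol at B3LYP-D3(BJ)/def2-SVP and -50.8 kcal/mol at ωB97M-V/def2-TZVP; that is a shift of -6.5 kcal/mol. For this class (1,539 counted steps), the same change of level shifts the reaction energy by -7.2 kcal/mol in the median, by -9.6 kcal/mol to -5.8 kcal/mol in eight of ten; among those counted, this step lies inside that span. Given a further step of the class, take 7.2 kcal/mol off the value at B3LYP-D3(BJ)/def2-SVP, and the result estimates that step's reaction energy at ωB97M-V/def2-TZVP, with a margin of 2.4 kcal/mol (how far that span reaches from its median); the margin is on the shift between the two levels alone, not on how accurate either level is. On this step: -44.3 kcal/mol less 7.2 kcal/mol gives -51.5 kcal/mol; at ωB97M-V/def2-TZVP the calculation gives -50.8 kcal/mol; the two values lie 0.7 kcal/mol apart, inside the margin.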